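The forecaster could see the structures, the bonds that change, the level and the medium. Hidden from it was every number of the calculation. The reaction as drawn is `[H]/N=[CH:6]\[C:1](=C)C.O[OH:2]>>C=[CH:1]C.[H]/N=[CH:6]\[O:2]O`. Partner A is `O[OH:2]`, which bears O2 and H2, and partner B is `[H]/N=[CH:6]\[C:1](=C)C`, which bears C1 and C6. In partner B the imine carbon C6 carries one hydrogen and a doubly bonded nitrogen with a hydrogen of its own, and C6 is joined to C1. C1 in turn carries a methylene end and a methyl group. In partner A, O2 carries H2 and is bonded to a second oxygen, which keeps its own hydrogen. On the product side C1 holds the former H2 in the place of C6, and C6 holds O2 in the place of C1. C1-H2 and C6-O2 form, while O2-H2 and C1-C6 break. The atoms C1, C6, O2 and H2 make up a ring of four atoms at the transition state.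

The forecaster reasoned that this ring would be a tight arrangement with poorly aligned orbitals. It judged that such a geometry should carry an intrinsic penalty. It thought that the bond between two trigonal carbons would be strong and would gain no help from conjugation. The forecaster assumed that the peroxide oxygen would be a weak nucleophile. The forecaster concluded that these features should set the barrier. The forecaster argued that a carbon-carbon bond and an oxygen-hydrogen bond would be traded for a carbon-hydrogen bond and a carbon-oxygen bond of comparable total strength, so the transition state should sit near the middle of the path. It pictured C6-O2 as long and only partly made, and it pictured O2-H2 as stretched but unbroken.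

The energies come next. Barriers are counted from the complex of the two partners; unless something else is named they are given in electronic energy, in the gas phase, at ωB97M-V/def2-TZVP//B3LYP-D3(BJ)/def2-SVP. Each partner has to take on its transition-state shape, and that price is the opening question. The electronic distortion energy of partner A at B3LYP-D3(BJ)/def2-SVP in the gas phase, 37.9 kcal/mol, is smaller than that of partner B, 55.3 kcal/mol. Against that price stands an electronic interaction energy of -22.1 kcal/mol between the two distorted partners at the transition state at B3LYP-D3(BJ)/def2-SVP in the gas phase. The step as a whole comes to a -1.1 kcal/mol reaction energy in electronic energy between the minima at the two ends of the path at ωB97M-V/def2-TZVP//B3LYP-D3(BJ)/def2-SVP in the gas phase. How high is the saddle point above the complex? The barrier in electronic energy above the complex of the two partners in the gas phase, always with the saddle point and the minima on both sides as optimised at B3LYP-D3(BJ)/def2-SVP, comes to 74.8 kcal/mol at B3LYP-D3(BJ)/def2-SVP, 83.0 kcal/mol at M06-2X/def2-TZVP and 82.4 kcal/mol at ωB97M-V/def2-TZVP. The blind forecast of 62.0 kcal/mol for the barrier in electronic energy above the complex of the two partners at ωB97M-V/def2-TZVP//B3LYP-D3(BJ)/def2-SVP in the gas phase was 20.4 kcal/mol too low.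

The optimised saddle point has a single imaginary frequency of 1377i cm-1, and the path has a single stage. O2-H2 makes up 51% of the stretching of the four forming and breaking bonds in the imaginary mode, and C1-H2 makes up 47% of the stretching of the four forming and breaking bonds in the imaginary mode. C1-C6 makes up 2% of the stretching of the four forming and breaking bonds in the imaginary mode, and C6-O2 makes up 1% of the stretching of the four forming and breaking bonds in the imaginary mode.

Now the ring itself, bond by bond. The carbon skeleton opens with C1-C6 at 1.49 Å at the reactant end of the path, and the saddle point shows C1-C6 at 2.01 Å at the transition state. The ring also holds C1-H2 at 1.28 Å, on the way to C1-H2 at 1.10 Å at the product end of the path. On the side of the peroxide, the path ends with C6-O2 at 1.37 Å, and the saddle point has C6-O2 at 1.94 Å at the transition state. The forecast of 1.95 Å for C6-O2 was 0.01 Å too long, which counts as a hit. The hydrogen on O2 begins with O2-H2 at 0.98 Å at the reactant end of the path, and the saddle point has O2-H2 at 1.33 Å at the transition state. The forecast of 1.20 Å for O2-H2 was 0.13 Å too short.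

The electrons are the remaining question. Charges are IAO charges and bond orders are Wiberg bond orders in the IAO basis, at B3LYP-D3(BJ)/def2-SVP. The frontier orbitals of the two partners open this part. The gap from the HOMO of partner B to the LUMO of partner A at B3LYP-D3(BJ)/def2-SVP, 7.8 eV, is larger than the gap from the HOMO of partner A to the LUMO of partner B at B3LYP-D3(BJ)/def2-SVP, 6.0 eV. Between the partners, partner A has taken up 0.11 e of charge at the transition state, and partner B has given up 0.11 e of charge at the transition state. The imine carbon carries 0.04 e on C6 at the reactant end of the path and then 0.18 e on C6 at the transition state. Its neighbour in the ring carries 0.00 e on C1 at the reactant end of the path and then -0.14 e on C1 at the transition state. The bond order of C1-H2 at the transition state, 0.48, is larger than that of C6-O2, 0.37. The bond order of C1-C6 at the transition state, 0.39, is larger than that of O2-H2, 0.30.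

How far has each bond come? C1-H2 stands at 50% of its change in bond order at the transition state, and C6-O2 stands at 37% of its change in bond order. O2-H2 stands at 64% of its change in bond order, and C1-C6 stands at 62% of its change in bond order. On average the four forming and breaking bonds stand at 53% of their change in bond order. The blind forecast that the transition state would be central holds: this is a central transition state.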